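In `CC(=O)[C:9]#[N+:7][O-:6]` an acetyl group sits on C9, the carbon end of a linear unit in which C9 is triply bonded to N7 and N7, carrying a formal positive charge, is bonded to O6, which carries a formal negative charge. In `NC(=O)[CH:5]=[CH2:2]` the primary amide group sits on C5, while C2 is an unsubstituted methylene end of the alkene. Each partner thus has a carbonyl group directly next to one of its reacting atoms. The product `CC(=O)[C:9]1=[N:7][O:6][C@@H:5](C(N)=O)[CH2:2]1` shows how the two are joined. C9-C2 forms, linking the acetyl-bearing carbon to the methylene end. O6-C5 forms, placing the oxygen on the carbon that bears the amide group. In the drawn structures C9-N7 goes from triple to double, and C2-C5 drops to a single bond. The formal charges on N7 and O6 are gone in the product, and C5 has become a stereocentre. At the saddle point the reacting atoms C9, N7, O6, C5 and C2 form a ring of five atoms. This saddle point and the minima on both sides of it were optimised at B3LYP-D3(BJ)/def2-SVP in the gas phase; each further level enters as a single point on those geometries.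

Two questions are open. How high is the barrier for closing the two new bonds? By how much does that number differ when the energies are evaluated at another level on the same structures? A convention is needed at this point: what follows is electronic energy at B3LYP-D3(BJ)/def2-SVP in the gas phase wherever nothing else is named, with each barrier counted from the separated molecules.

The shifts come before the absolute values. Going from B3LYP-D3(BJ)/def2-SVP to M06-2X/6-31G(d)//B3LYP-D3(BJ)/def2-SVP, in electronic energy in the gas phase, raises the barrier, counted from the separated molecules, by 3.6 kcal/mol. As for the remaining level, going from B3LYP-D3(BJ)/def2-SVP to PBE0-D3(BJ)/def2-SVP//B3LYP-D3(BJ)/def2-SVP, in electronic energy in the gas phase, moves the barrier, counted from the separated molecules, by 0.2 kcal/mol, which counts as about the same.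

Next come the barriers themselves, in the same order of levels. According to the calculation, the barrier in electronic energy above the separated molecules in the gas phase, always with the saddle point and the minima on both sides as optimised at B3LYP-D3(BJ)/def2-SVP, comes to 4.6 kcal/mol at B3LYP-D3(BJ)/def2-SVP, 8.2 kcal/mol at M06-2X/6-31G(d) and 4.8 kcal/mol at PBE0-D3(BJ)/def2-SVP.

What remains is the energy of the ring product relative to the two reactants. The geometry's own level yields a -49.5 kcal/mol reaction energy in electronic energy between the separate, relaxed molecules of the two sides at B3LYP-D3(BJ)/def2-SVP in the gas phase. The second level of the series has a -60.3 kcal/mol reaction energy in electronic energy between the separate, relaxed molecules of the two sides at M06-2X/6-31G(d)//B3LYP-D3(BJ)/def2-SVP in the gas phase. The third level returns a -56.5 kcal/mol reaction energy in electronic energy between the separate, relaxed molecules of the two sides at PBE0-D3(BJ)/def2-SVP//B3LYP-D3(BJ)/def2-SVP in the gas phase.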